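A: Here is the step as drawn: `CCC[N:6](CCC[CH2:9][Br:5])CCC(=O)Nc1c[nH]c(/C=C2\C(=O)Nc3ccc(F)cc32)c1C>>CCC[N+:6]1(CCC(=O)Nc2c[nH]c(/C=C3\C(=O)Nc4ccc(F)cc43)c2C)CCC[CH2:9]1.[Br-:5]`.

A: The first thing the forecaster reasoned was that a neutral molecule would turn into an ion pair.

B: As drawn, the step is a cyclisation in which an amine expels bromide from its own chain. What do the drawn structures give us to work with?

A: In the reactant, N6 carries a propyl group, the arm to the amide and a four-carbon chain. That chain has C9 at its far end, and C9 bears Br5. The product holds a five-membered ring with a positively charged nitrogen, beside a bromide ion. N6-C9 forms and C9-Br5 breaks.

B: What would the ion pair mean for the transition state?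

A: The forecaster reasoned that the transition state should be fairly late and ion-pair-like. It expected much of the negative charge to sit on bromine.

B: And how high would the barrier be, by that reasoning?

A: The forecaster judged N6 a reasonably nucleophilic amine, and it judged bromide a good leaving group on an unhindered primary carbon. The forecaster expected the short chain to bend the attack away from linear. It reasoned that the tether and the amide hydrogen reaching the departing bromide would roughly offset that cost. It expected a barrier close to those of simple pairs of an amine and an alkyl bromide.

B: What about the two changing bonds?

A: The forecaster expected a strongly stretched C9-Br5 bond at the saddle point. It expected a fairly short N6-C9 distance there, to suit a late structure.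

B: Now the calculation. What kind is it?

A: Both energies and geometries stem from OrbMol v2 (a neural network potential). Gas-phase electronic energy is meant, measured from the reactant-side minimum, unless noted.

B: How high is the climb?

A: The calculation finds a barrier that comes to 21.1 kcal/mol. The blind forecast of 23.0 kcal/mol for the barrier proved 1.9 kcal/mol too high. The path was traced from one starting conformer.

B: And the step as a whole?

A: It carries a reaction energy of -6.7 kcal/mol from one end of the path to the other, where the products remain together as an ion pair.

B: How far have the two bonds changed at the saddle point?

A: The bond orders are of Wiberg's kind, taken from GFN2-xTB. The saddle point has an N6-C9 bond order of 0.32 in the transition state and a C9-Br5 bond order of 0.57. By these bond orders, it lies earlier than the fairly late structure that the forecaster expected.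

B: What are the lengths for the breaking bond?

A: The reactant shows a C9-Br5 distance of 1.96 Å at the reactant end of the path, and the computed saddle point has C9-Br5 at 2.46 Å in the transition state. The forecast of 2.50 Å for C9-Br5 came out 0.04 Å too long.

B: And N6-C9?

A: The product has an N6-C9 length of 1.51 Å in the path's last minimum, and the saddle point has N6-C9 of length 2.06 Å in the transition structure. The guess of 2.05 Å for N6-C9 was 0.01 Å too short. The potential was trained to match ωB97M-V in def2-TZVPD.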